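In `C[C:1](C)=[NH:8].C/[CH:6]=[N:2]/[CH3:9]>>C[C:1](C)([NH2:8])[CH:6](C)[N:2]=[CH2:9]`, the bonds to be made are C6-C1 and H9-N8, and the bond to be broken is C9-H9. Two bonds form and one breaks, and three others change their order as drawn: C1-N8 drops to a single bond, C6-N2 drops to a single bond, and C9-N2 rises to a double bond. Atom by atom, the structures read as follows. C1 carries two methyl groups and is doubly bonded to N8. C6 carries one methyl group and is doubly bonded to N2, and N2 carries the methyl carbon C9. The hydrogen H9 leaves C9 and ends on N8, which becomes an amino nitrogen on C1. C9 ends as a methylene end on N2, and C6 ends bonded to C1, N2 and its methyl group. At the saddle point, C1, N8, H9, C9, N2 and C6 form a ring of six atoms. This saddle point and the minima on both sides were optimised at B3LYP-D3(BJ)/def2-SVP, and M06-2X/def2-TZVP and ωB97M-V/def2-TZVP are single points on those geometries. Two questions are open. What does each change of level do to the barrier? And how high is the barrier at each level? Barriers are counted from the separated molecules; unless something else is named they are given in electronic energy, in the gas phase, at B3LYP-D3(BJ)/def2-SVP. Taking the single-point levels in turn, the calculation shows that going from B3LYP-D3(BJ)/def2-SVP to M06-2X/def2-TZVP//B3LYP-D3(BJ)/def2-SVP, in electronic energy in the gas phase, raises the barrier, counted from the separated molecules, by 8.5 kcal/mol. For the remaining single-point level, going from B3LYP-D3(BJ)/def2-SVP to ωB97M-V/def2-TZVP//B3LYP-D3(BJ)/def2-SVP, in electronic energy in the gas phase, raises the barrier, counted from the separated molecules, by 10.9 kcal/mol. Now to the barriers themselves: in the calculation, the barrier in electronic energy above the separated molecules in the gas phase, always with the saddle point and the minima on both sides as optimised at B3LYP-D3(BJ)/def2-SVP, comes to 24.6 kcal/mol at B3LYP-D3(BJ)/def2-SVP, 33.2 kcal/mol at M06-2X/def2-TZVP and 35.5 kcal/mol at ωB97M-V/def2-TZVP.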